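Bonds to make and break in `CC/[N:7]=[C:8](\C)[N:3](C)[C:5](C)=O>>CC[N:7](/[C:8](C)=[N:3]/C)[C:5](C)=O`: C5-N7 forms and C5-N3 breaks. That pair of changes carries the acetyl group, whose carbonyl carbon is C5, from one nitrogen to the other. The other two changes lie in the amidine unit: N3-C8 rises to a double bond and C8-N7 drops to a single bond. So one bond forms, one breaks and two change order, all among the four atoms C5, N3, C8 and N7.

Now the reactant. N3 carries three groups through single bonds: a methyl group, the acetyl group and C8. N7 carries the ethyl group and has its double bond to C8. C8 carries a methyl group besides its two nitrogens. The chain runs C5, N3, C8, N7, so C5 and N7 belong to one molecule, linked through N3 and C8. Neither side of the reaction has a ring.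

Then the product. N7 now carries the ethyl group, the acetyl group and C8 through single bonds, and N3 carries its methyl group and has its double bond to C8. The two nitrogens have swapped roles, and the two structures are isomers. They differ in which nitrogen holds the acetyl group: the methyl-bearing one in the reactant, the ethyl-bearing one in the product. Every group keeps its place otherwise: the ethyl group stays on N7, the methyl groups stay on N3 and C8, and C5 keeps its methyl group and its double bond to oxygen. No hydrogen moves, and neither side carries a formal charge. As drawn, the ethyl group on N7 stands on the same side of the double bond as the methyl group on C8, and in the product the methyl group on N3 stands on the same side as that methyl group on C8.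

How high is the barrier to this shift?

Energies are electronic, at B3LYP-D3(BJ)/def2-SVP; the barrier is counted from the minimum at the reactant end of the path; each number in a solvent rests on single points at the gas-phase geometries and is set against the gas phase; 0.5 kcal/mol or less counts as about the same. The calculation finds a barrier of 29.4 kcal/mol in the gas phase. In acetonitrile the conductor-like model lowers the barrier by 3.3 kcal/mol and SMD lowers it by 2.9 kcal/mol. In toluene the conductor-like model lowers the barrier by 1.8 kcal/mol and SMD lowers it by 1.5 kcal/mol. In the conductor-like model the barrier comes out 1.5 kcal/mol lower in acetonitrile than in toluene. The charges are IAO charges. The labelled atoms are the acetyl carbon C5, the two nitrogens N3 and N7, and the amidine carbon C8; at them C5-N7 forms, C5-N3 breaks, N3-C8 rises to a double bond and C8-N7 drops to a single bond. Signs aside, the labelled atoms bear about as much charge at the transition state as at the reactant end of the path. Take 100 steps computed alike whose labelled atoms bear about as much charge, signs aside, at the transition state: acetonitrile in the conductor-like model lowers the barrier in 51 of them, leaves it about the same in 33 and raises it in 16; this step is among the 51 with the lower barrier; in SMD acetonitrile lowers this step's barrier.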